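Which atoms and bonds change in the step `C[CH2:7][OH:8].CC[C:9](C(F)F)=[O:6]>>C[CH:7]=[O:8].CC[C@H:9](C(F)F)[OH:6]`? In ethanol, `C[CH2:7][OH:8]`, C7 bears a methyl group, two hydrogens including H7, and the oxygen O8, which carries H8. In the ketone `CC[C:9](=[O:6])C(F)F`, C9 bears an ethyl group, a difluoromethyl group and O6 through a double bond. The two fluorine atoms sit on the carbon next to C9, and the ethyl group joins C9 through its methylene carbon. As drawn, from left to right, this step is an uncatalysed transfer of two hydrogens from an alcohol to a carbonyl group. H7 passes from C7 to C9: H7-C7 breaks and H7-C9 forms. H8 passes from O8 to O6: O8-H8 breaks and H8-O6 forms. C7-O8 rises to a double bond, and the product on this side is acetaldehyde, `C[CH:7]=[O:8]`, in which C7 bears one hydrogen and O8 bears none. C9-O6 drops to a single bond, and O6 is the hydroxyl oxygen of the product alcohol `CC[C@@H:9]([OH:6])C(F)F`. There C9 bears four different groups, and the drawing gives it one defined configuration. Every structure stays as optimised in the gas phase; a solvent model changes the energy alone; every barrier is taken from the separated molecules; all barriers rest on electronic energies from B3LYP-D3(BJ)/def2-SVP. This step's barrier stands at 19.0 kcal/mol in the gas phase and at 20.1 kcal/mol in a conductor-like polarizable continuum model of toluene, a shift of +1.1 kcal/mol with the change of medium. Taking the 249 counted steps of the class together, the barrier shifts by a median of +1.4 kcal/mol, in eight of ten steps by +1.0 kcal/mol to +1.7 kcal/mol; this step belongs to those counted and lies within that span. With a further step of the class in view, the barrier in the conductor-like model of toluene is estimated as the one in the gas phase plus 1.4 kcal/mol; the margin on that is 0.4 kcal/mol, the span's greatest distance from the median; such a margin leaves the continuum model's own error aside. Taking this step as the case, 19.0 kcal/mol plus 1.4 kcal/mol is 20.4 kcal/mol; in the conductor-like model of toluene the calculation finds 20.1 kcal/mol, a distance of 0.3 kcal/mol, inside the margin; the barrier in the gas phase, left as it is, lies 1.1 kcal/mol from the value computed in the conductor-like model of toluene. B3LYP-D3(BJ)/def2-SVP puts this step's gas-phase barrier too low: on the same geometries ωB97M-V/def2-TZVP gives 28.3 kcal/mol.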